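Take the bonds that have to be made and broken in `CC[C:2]1=[CH:5][CH2:8][C:4](=[O:1])[C@@H:9]1C>>CC/[C:2]([CH:5]=[CH2:8])=[CH:9]\C.[C-:4]#[O+:1]`. What has to break? C8-C4 and C9-C4, the two bonds that tie the carbonyl carbon C4 into the ring. What has to be made? No bond joins atoms that start out unbonded: every other change is a change of order between atoms that stay bonded. C8-C5 rises to a double bond. C2-C9 rises to a double bond. C5-C2 drops to a single bond. C4-O1 rises to a triple bond. All six changes belong to the same step.

Now walk round the ring of `CC[C:2]1=[CH:5][CH2:8][C:4](=[O:1])[C@@H:9]1C` with me. It has five members: C2, C5, C8, C4 and C9. C2 carries the ethyl group, and C5-C2 is the one double bond of the ring. C8 is a methylene group between C5 and C4. C4 bears O1 as its carbonyl oxygen. C9 carries a methyl group and one hydrogen, closes the ring back to C2, and is a stereocentre as drawn. Do you see how the two bonds to be broken are placed? C4 is bonded to C8 and C9, and each of those two carbons is bonded to one end of the double bond.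

What leaves? C4 and O1 leave as carbon monoxide, `[C-]#[O+]`. What stays behind? The four carbons C8, C5, C2 and C9 stay as an open chain, the diene `[CH2:8]=[CH:5]/[C:2](=[CH:9]/C)CC`. Its methylene end is C8, its ethyl group stands on C2, and its methyl group stands on C9. The stereocentre at C9 is gone, and the C2-C9 double bond is drawn with a defined geometry. One molecule goes in and two come out. How high is the saddle point of this step?

Each number in a solvent rests on single points at the gas-phase geometries, in electronic energy at B3LYP-D3(BJ)/def2-SVP, and is set against the gas phase; the barrier is counted from the minimum at the reactant end of the path; up to 0.5 kcal/mol counts as about the same. For this step the calculation gives a barrier of 52.2 kcal/mol in the gas phase. In acetonitrile the conductor-like model raises the barrier by 1.8 kcal/mol and SMD raises it by 3.1 kcal/mol. In toluene the conductor-like model raises the barrier by 1.0 kcal/mol and SMD raises it by 2.4 kcal/mol. Of the two solvents in the conductor-like model, acetonitrile gives the higher barrier, by 0.8 kcal/mol. By charge is meant the IAO charge. The labelled atoms are the five carbons of the drawn ring, C2, C5, C8, C4 and C9, with the carbonyl oxygen O1, and at them C8-C4 and C9-C4 break, C8-C5 and C2-C9 rise to double bonds, C5-C2 drops to a single bond and C4-O1 rises to a triple bond. The labelled atoms bear 0.41 e less charge, whatever its sign, at the transition state than at the reactant end of the path. Take 100 steps computed alike whose labelled atoms bear over 0.10 e less charge, signs aside, at the transition state: acetonitrile in the conductor-like model lowers the barrier in 31 of them, leaves it about the same in 36 and raises it in 33; this step is among the 33 with the higher barrier; in SMD acetonitrile raises this step's barrier.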